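In `[CH:7]#[N+:8][S-:3].CC[C:4](C(C)(C)C)=[O:9]>>CC[C@:4]1(C(C)(C)C)[S:3][N:8]=[CH:7][O:9]1`, one molecule ends in the carbon C7, which carries one hydrogen and is triply bonded to N8; N8 bears a formal positive charge and has S3, with a formal negative charge, as its other neighbour. In the other molecule, the carbonyl carbon C4 bears an ethyl group and a tert-butyl group. The step drawn here, read from left to right, is a 1,3-dipolar cycloaddition of a nitrile sulfide to a carbonyl group. Two bonds form: C7-O9 joins the carbon end of the nitrile sulfide to the carbonyl oxygen, and S3-C4 joins its sulfur end to the carbonyl carbon. O9-C4 drops to a single bond. C7-N8, a triple bond in the reactant, is a double bond in the product. The product is a five-membered ring with the atoms in the sequence C4, S3, N8, C7, O9, and it carries no formal charge. C4, bonded to four different groups in the product, is a stereocentre, drawn as a single enantiomer. Barriers are told in electronic energy, at B3LYP-D3(BJ)/def2-SVP; no structure was relaxed in a solvent model: each such model acts on the gas-phase geometries as they are; every barrier is taken from the separated molecules. For this step a barrier of 3.1 kcal/mol in the gas phase stands beside one of 5.5 kcal/mol in a conductor-like polarizable continuum model of toluene: the change of medium shifts the barrier by +2.4 kcal/mol. Across the 52 steps counted in this class, the barrier shifts by a median of +1.9 kcal/mol, in eight of ten steps by +1.2 kcal/mol to +2.7 kcal/mol; this step belongs to those counted and lies within that span. As for a further step of this class, the barrier in the conductor-like model of toluene is estimated as the one in the gas phase plus 1.9 kcal/mol, the margin being 0.8 kcal/mol, the span's greatest distance from the median; the margin is as wide as the shift scatters in the class and says nothing of a model's accuracy. Taking this step as the case, 3.1 kcal/mol plus 1.9 kcal/mol is 5.0 kcal/mol; the barrier computed in the conductor-like model of toluene is 5.5 kcal/mol, and that leaves 0.5 kcal/mol, inside the margin; the barrier in the gas phase, left as it is, lies 2.4 kcal/mol from the value computed in the conductor-like model of toluene.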